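Take `C[c:3]1cc(NC(=O)c2cccc(C(F)(F)F)c2)c[cH:8][c:2]1-[n:6]1[cH:1]cc2c(NC(=O)c3ccccc3)nc[cH:5][c:4]21`, case A, and start at the trifluoromethyl group. It sits on a benzene ring, and from there an amide link carries you to a second benzene ring, whose C2 is bonded to N6 of a pyrrole ring fused to a pyridine ring. A benzoyl amide hangs from the far side of that pyridine. Now take `Cc1c[cH:12][c:16](-[c:14]2[cH:10]nc(NCc3c(F)ccc4c3CCO4)n3cn[n:13][c:15]32)[c:11](C)n1`, case B, and start at the fluorine on its benzene ring, which is fused to a ring holding an oxygen atom. A methylene and an amine nitrogen lead you into a pyrimidine ring fused to a triazole ring, and from C14 of the pyrimidine the bond C14-C16 reaches out to a pyridine ring.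

What do these bonds do? The step, each time, is the passage of two linked aromatic rings through a common plane. Where do the numbers come from? OrbMol v2 (a neural network potential) yielded both geometries and energies. Put your finger on each axis. Each one leaves a fused pair of rings and enters a single ring. In case A the fused side ends on N6 of the pyrrole ring and the single ring is a benzene; in case B the fused side ends on C14 of the pyrimidine ring and the single ring is a pyridine.

What stands at the corners in the first drawing? Of the four atoms beside the axis of case A, C3 bears a methyl group, C8 bears a hydrogen, C4 belongs to a fused ring and C1 bears a hydrogen. Who meets whom on the way through? Going through the plane brings C4 of case A past C8 and C1 past C3. Find H5 on the pyridine carbon bonded to C4. Where C4 of case A passes C8, H5···H8 closes to 1.65 Å at the top of the barrier. In the starting form the twist about N6-C2 of case A is about 75°, at the top of the barrier 2°, in the final form about 80°. Counting starts at the first minimum, with gas-phase electronic energy. The path gives you a barrier of 15.1 kcal/mol for case A. One starting conformer of each molecule was followed. End minus start of case A comes to 0.1 kcal/mol, and the two count as level. The potential was built to copy ωB97M-V/def2-TZVPD.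

What stands at the corners in the second drawing? Of the four atoms beside the axis of case B, C10 bears a hydrogen, C15 belongs to a fused ring, C12 bears a hydrogen and C11 bears a methyl group. Who meets whom here? At the top of the barrier C15 of case B faces C12 and C10 faces C11. Find N13 in the triazole ring, bonded to C15, and H12 on C12. On the edge where C15 of case B faces C12, the closest contact at the top of the barrier is N13···H12 at 2.05 Å. In the starting form the twist of one ring against the other of case B is about 45°, at the top of the barrier 0°, in the final form about 45°. Walking this path, you make a climb of 5.1 kcal/mol to the saddle point for case B. One saddle point was computed in each molecule, and others may exist. The end of case B lies at 0.2 kcal/mol against the start, which counts as level.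

How do the two compare? From case B to case A the barrier goes up by 10.0 kcal/mol. Now run your eye once again along both drawings, from the far ends inward. The molecules differ in more than the groups next to the axis.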